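Read the drawing for what sits around the reacting atoms: `N#Cc1ccc([C:9]2([C:2](=O)[N:3]=[N+:1]=[N-:7])CC2)cc1>>N#Cc1ccc([C:9]2([N:3]=[C:2]=O)CC2)cc1.[N:1]#[N:7]`. On the left, a three-membered carbon ring carries a benzene ring, and that benzene ring has a cyano group para to the attachment point. The ring carbon C9 bears this aryl group and also the carbonyl carbon C2. C2 holds the oxygen and the azide chain, whose atoms run N3, N1, N7. On the right, C9 is joined to N3, and N1 and N7 leave as dinitrogen. The new bond is C9-N3, while C9-C2 and N3-N1 break, and C2-N3 rises to a double bond and N1-N7 to a triple bond.

The step drawn here, read from left to right, is a Curtius rearrangement.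

The forecaster reasoned that the ring carbon should migrate reasonably well because the migrating bond is electron rich. It expected the remote cyano group to raise the barrier only a little. It pictured a transition state that would loosen the bond to the azide while the shift would be only partly developed. The forecaster reasoned that the reaction energy should come from the very stable triple bond of dinitrogen and the isocyanate unit. It judged the starting acyl azide to be weak. It thought the three-membered ring would be a spectator.

A word on bookkeeping: the level is ωB97M-V/def2-TZVP//B3LYP-D3(BJ)/def2-SVP in the gas phase and the energies are given in electronic energy, unless something else is named; a barrier is counted from the reactant at its lowest located minimum. The calculation gives this step a barrier of 30.4 kcal/mol in electronic energy above the reactant at its lowest located minimum at ωB97M-V/def2-TZVP//B3LYP-D3(BJ)/def2-SVP in the gas phase. The blind forecast of 28.0 kcal/mol for the barrier in electronic energy above the reactant at its lowest located minimum at ωB97M-V/def2-TZVP//B3LYP-D3(BJ)/def2-SVP in the gas phase came out 2.4 kcal/mol too low.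

A synthetic chemist will want to know how far one figure depends on the method. Keeping the structures of the saddle point and of the minima on both sides as B3LYP-D3(BJ)/def2-SVP gave them, the barrier in electronic energy above the reactant at its lowest located minimum in the gas phase is 38.3 kcal/mol at B3LYP-D3(BJ)/def2-SVP, 33.5 kcal/mol at B3LYP-D3(BJ)/6-31G(d), 32.9 kcal/mol at M06-2X/6-311+G(d,p), 41.2 kcal/mol at ωB97X-D/def2-SVP and 30.4 kcal/mol at ωB97M-V/def2-TZVP. Set against the level that made the geometries, going from B3LYP-D3(BJ)/def2-SVP to B3LYP-D3(BJ)/6-31G(d)//B3LYP-D3(BJ)/def2-SVP, in electronic energy in the gas phase, lowers the barrier, counted from the reactant at its lowest located minimum, by 4.7 kcal/mol. On the same footing, going from B3LYP-D3(BJ)/def2-SVP to M06-2X/6-311+G(d,p)//B3LYP-D3(BJ)/def2-SVP, in electronic energy in the gas phase, lowers the barrier, counted from the reactant at its lowest located minimum, by 5.4 kcal/mol. A third comparison uses the same geometries: going from B3LYP-D3(BJ)/def2-SVP to ωB97X-D/def2-SVP//B3LYP-D3(BJ)/def2-SVP, in electronic energy in the gas phase, raises the barrier, counted from the reactant at its lowest located minimum, by 2.9 kcal/mol.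

That leaves the destination of the step, the isocyanate and dinitrogen. The step has a reaction energy in electronic energy between the minima at the two ends of the path at ωB97M-V/def2-TZVP//B3LYP-D3(BJ)/def2-SVP in the gas phase that comes to -52.4 kcal/mol. The path also carries a reaction energy in electronic energy between the minima at the two ends of the path at B3LYP-D3(BJ)/def2-SVP in the gas phase that comes to -44.3 kcal/mol. The two sides show a reaction energy in electronic energy between the separate, relaxed molecules of the two sides at ωB97M-V/def2-TZVP//B3LYP-D3(BJ)/def2-SVP in the gas phase that comes to -49.6 kcal/mol. The blind forecast of -42.0 kcal/mol for the reaction energy in electronic energy between the separate, relaxed molecules of the two sides at ωB97M-V/def2-TZVP//B3LYP-D3(BJ)/def2-SVP in the gas phase came out 7.6 kcal/mol too high.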